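Let us start with what stands on the board. One partner is `[N-:3]=[N+:1]=[O:8]`, a chain of three atoms: N1 in the middle with a positive formal charge, N3 at one end with a negative formal charge, and O8 at the other end. The other partner is `C[C:4]#[C:2]Cc1ccccc1`, an internal alkyne. C4 carries a methyl group. C2 carries a methylene with a phenyl ring on it, the benzyl group, so the ring stands one atom away from the triple bond.

Where can this go? Either end of the chain can reach either alkyne carbon, and that gives us a fork. We write path 2 as `[N-:3]=[N+:1]=[O:8].C[C:4]#[C:2]Cc1ccccc1>>C[c:4]1[n:3][n:1][o:8][c:2]1Cc1ccccc1`. Here O8-C2 forms and N3-C4 forms. We write path 1 as `[N-:3]=[N+:1]=[O:8].C[C:4]#[C:2]Cc1ccccc1>>C[c:4]1[o:8][n:1][n:3][c:2]1Cc1ccccc1`. Here O8-C4 forms and N3-C2 forms. Two bonds form on each path, both molecules go into the ring whole, and each path closes a five-membered ring with N3, N1 and O8 in a row. The two rings differ in one thing: on path 2 the methyl group sits on the carbon bonded to N3 and the benzyl group on the carbon bonded to O8, and on path 1 these two groups trade places.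

Before any numbers, we hear the forecaster who saw the structures alone. The forecaster reasoned that the methylene would insulate the phenyl ring from the triple bond. The forecaster judged that the methyl group and the benzyl group would differ very little in what they donate and that neither alkyne carbon would be clearly favoured. The forecaster argued that size would be the one remaining discriminator and that the benzyl group could rotate its phenyl ring away. The forecaster expected that the two barriers would be about the same, with neither direction to bet on.

Unless the sentence names something else, read every energy as electronic energy at ωB97M-V/def2-TZVP on geometries from B3LYP-D3(BJ)/def2-SVP in the gas phase and every barrier as measured from the separated molecules. The blind forecast that the two barriers would come out about the same holds: the barrier in electronic energy above the separated molecules at ωB97M-V/def2-TZVP//B3LYP-D3(BJ)/def2-SVP in the gas phase on path 1, 28.4 kcal/mol, and that on path 2, 28.6 kcal/mol, are about the same.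

Now we walk each path to its transition state, where the reacting atoms form a ring of five atoms. By bond order is meant the Wiberg bond order in the IAO basis, at B3LYP-D3(BJ)/def2-SVP. Take path 1 and its two new bonds: O8-C4 has made 21% of its change in bond order at the transition state of path 1, and N3-C2 has made 29% of its change in bond order. Turning to path 2, O8-C2 has made 22% of its change in bond order at the transition state of path 2, and N3-C4 has made 29% of its change in bond order. The transition state is early in both paths. The two paths are about the same in the mean share of their change in bond order that the two forming bonds have made and the synchronicity, all at the transition state.

Now we can set the two barriers side by side, and the barrier in electronic energy above the separated molecules at ωB97M-V/def2-TZVP//B3LYP-D3(BJ)/def2-SVP in the gas phase of path 2 and that of path 1 lie 0.2 kcal/mol apart, which counts as about the same. Path 1 and path 2 lie too close to name a winner.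

At the end of the two paths stand the products, `Cc1nnoc1Cc1ccccc1` for path 2 and `Cc1onnc1Cc1ccccc1` for path 1. The reaction energy in electronic energy between the separate, relaxed molecules of the two sides at ωB97M-V/def2-TZVP//B3LYP-D3(BJ)/def2-SVP in the gas phase on path 1, -47.1 kcal/mol, and that on path 2, -46.2 kcal/mol, are about the same.

One question remains for the board: what do the barriers look like on the method that gave us the geometries? The barrier in electronic energy above the separated molecules at B3LYP-D3(BJ)/def2-SVP in the gas phase on path 1, 23.0 kcal/mol, and that on path 2, 23.3 kcal/mol, are about the same.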